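`C/[C:6](=[N:1]/O)[O:3][CH:8]=O`

A: Look at the ring of four atoms in which everything happens: N1, C6, O3 and C8. In the reactant `C/[C:6](=[N:1]/O)[O:3][CH:8]=O` the formyl carbon C8 hangs on O3, O3 is bonded to C6, and C6 carries a double bond to N1, which bears a hydroxyl group.

B: And the product?

A: It is `C[C:6]([N:1](O)[CH:8]=O)=[O:3]`. The formyl group now stands on nitrogen. Written as one line, the change is `C/[C:6](=[N:1]/O)[O:3][CH:8]=O>>C[C:6]([N:1](O)[CH:8]=O)=[O:3]`.

B: Then let me list the bonds. N1-C8 forms. C8-O3 breaks. What about the two bonds at C6?

A: As drawn, C6-O3 rises to a double bond. N1-C6 drops to a single bond. C6 itself keeps its methyl group and all its neighbours.

B: So the formyl group moves from one end of a three-atom unit to the other, and C8 closes the ring at the saddle point. Three questions from me. Do the breaking and the forming bond change as a pair or in sequence? Where on the path does the transition state lie? How high is it?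

A: Two conventions come in here, one for the bond measures and one for the energies. Throughout, bond orders are Wiberg bond orders in the IAO basis and charges are IAO charges. For the energies, barriers are counted from the minimum at the reactant end of the path; unless something else is named they are given in electronic energy, in the gas phase, at B3LYP-D3(BJ)/def2-SVP.

B: Fine. Take the sequence as the opening question.

A: On that the calculation is plain: along the path C8-O3 changes before N1-C8.

B: Then I want to see C8 in the middle of the stretch, with both of its ring contacts side by side. How long are they, and what bond order is left in each?

A: Midway, 50% into the stretch of the path in which the bonds change, the electronic energy at B3LYP-D3(BJ)/def2-SVP in the gas phase stands at 46.6 kcal/mol above the minimum at the reactant end of the path; N1-C8 is 2.27 Å long (bond order 0.22), C8-O3 is 2.17 Å long (0.18).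

B: Where does the saddle point stand relative to that?

A: In the computed path the transition state lies at 44% of the stretch of the path in which the bonds change.

B: And its height?

A: The climb comes out as a 47.5 kcal/mol barrier in electronic energy above the minimum at the reactant end of the path at B3LYP-D3(BJ)/def2-SVP in the gas phase. A single-point energy on the same geometry yields a 47.6 kcal/mol barrier in electronic energy above the minimum at the reactant end of the path at ωB97M-V/def2-TZVP//B3LYP-D3(BJ)/def2-SVP in the gas phase.

B: Noted. Is there any stop on the way, an intermediate in which the formyl group belongs to neither atom?

A: For the profile as a whole, the path has a single stage.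

B: Then the remaining thing to look at is the product end. There I ask about the contact of C8 with nitrogen, about its distance from O3, and about the energy at that place.

A: At the close, 100% into the stretch of the path in which the bonds change, the electronic energy at B3LYP-D3(BJ)/def2-SVP in the gas phase stands at 6.2 kcal/mol above the minimum at the reactant end of the path; N1-C8 is 1.47 Å long (bond order 0.99), C8-O3 is 2.79 Å long (0.02).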